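Start with the rings: this molecule has an isoxazole ring at its centre, with a benzene ring hanging off it by a single bond, and a further benzene ring out on an amide nitrogen. Here is the drawing: `c1(N(C)[C:8](=O)[c:6]2[c:7](-[c:3]3[cH:1]ccc[c:4]3[F:2])[n:9]oc2C)ccc(Cl)cc1`. Going around the isoxazole, the ring oxygen is bonded to N9 on one side and to a carbon carrying a methyl group on the other. C7 holds the aryl ring, and the remaining ring carbon holds the amide. That amide nitrogen carries a methyl group and the chlorinated benzene ring, with chlorine opposite the nitrogen. My focus for these notes is the aryl ring on C7.

The motion is a rotation around the bond between two aromatic rings, by way of the flat form. I am following the bond C3-C7 and leaving the amide arm aside for now. The origin of both geometries and energies is a neural network potential, OrbMol v2. Next, the neighbours of that bond. Of the four atoms beside the axis, C6 bears an acyl carbon, N9 is bare, C4 bears a fluorine and C1 bears a hydrogen. In the flat form C4 lines up with N9, and C1 with C6.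

The drawing leaves several things open, and I want them written down first. How far from the ring plane do the rings sit at each end of the motion? What gap remains between the atoms that meet at the top of the path? Does the bond C3-C7 change along the way? Does the angle at C3 open up? What does the passage cost, and how do the two minima compare?

Shape first, then. Before the turn the twist about C3-C7 is about 60°, at the transition state 3°, after the turn about 40°. The dihedral angle C4-C3-C7-C6 is -179° in the transition state. At the saddle point, where C4 meets N9, F2···N9 is down to 2.63 Å. Where C1 passes C6, the nearest approach is H1···C8 at 2.35 Å. On the same side of the axis, the amide carbonyl stays attached at its ring carbon throughout. The angle C1-C3-C7 passes from 121° through 121° at the transition state to 120°. C3-C7 comes to 1.48 Å at the saddle point, against 1.48 Å before the turn and 1.47 Å after the turn.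

A note on method before the numbers. The potential imitates ωB97M-V in def2-TZVPD. Now the energies. Gas-phase electronic energy is meant, counted from the first minimum, save where noted. The passage costs a 3.0 kcal/mol barrier in electronic energy. The path started from one initial conformer. The second minimum sits 1.7 kcal/mol above the first in electronic energy. Write down as well a barrier of 1.3 kcal/mol in electronic energy for the way back. With thermal terms added, my notes give a free energy barrier of 3.4 kcal/mol at 298 K (low modes after Grimme). In free energy at 298 K, end minus start is 2.1 kcal/mol. Only this passage was computed, not the one that brings C4 past C6.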